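The bonds to be made in `COC[N:7]=[N+:3]=[N-:6].C[C:5]#[C:8]C(F)F>>COC[n:7]1[n:3][n:6][c:8](C(F)F)[c:5]1C` are N7-C5 and N6-C8. As drawn, from left to right, this step is a 1,3-dipolar cycloaddition of an azide to an alkyne.

Which atoms of the azide take part? Its chain of three nitrogens runs N7, N3, N6, with a formal positive charge on the middle atom N3 and a formal negative charge on the terminal atom N6. N7, at the other end of the chain, carries a methoxymethyl group: a methylene joined to the oxygen of a methoxy group.

Which carbons do they bond to? The triple bond of the alkyne joins C5 and C8. C5 bears a methyl group and C8 a difluoromethyl group, so the two ends of the alkyne differ. As drawn, N7 bonds to the methyl-bearing C5 and N6 to the difluoromethyl-bearing C8.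

Does any atom part from its neighbour? No bond is drawn as breaking: N7-N3, N3-N6 and C5-C8 become bonds of a ring.

What is new in the product? It has a triazole ring of five atoms, three nitrogens and two carbons, and it carries no formal charges.

Geometries from B3LYP-D3(BJ)/def2-SVP; on them electronic energies in the gas phase, barriers from the complex of the two partners.

20.0 kcal/mol at B3LYP-D3(BJ)/def2-SVP, 21.7 kcal/mol at B3LYP-D3(BJ)/def2-TZVP: this step's barrier moves by +1.7 kcal/mol between the two. Eight of ten of the 34 steps of its class computed alike show a move between +1.6 kcal/mol and +2.3 kcal/mol, with a median of +2.0 kcal/mol: this step lies inside that span. What to allow for on a next step of this class computed alike: 0.4 kcal/mol around the barrier at B3LYP-D3(BJ)/def2-SVP with the class's median added, as in eight of ten or more of these steps. With nothing added this step's barriers at B3LYP-D3(BJ)/def2-SVP and at B3LYP-D3(BJ)/def2-TZVP lie 1.7 kcal/mol apart; adding the median gives 22.0 kcal/mol and leaves 0.3 kcal/mol: within the allowance. The 34 steps counted include this step.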